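How do the bonds change in `CC(C)[C:2]#[N+:5][O-:1].O=C[C:7](Cl)=[CH2:3]>>CC(C)[C:2]1=[N:5][O:1][CH2:3][C@:7]1(Cl)C=O`, and how high is the barrier of this step?

As drawn, from left to right, this step is a 1,3-dipolar cycloaddition of a nitrile oxide to an alkene.

Let us take the bonds by their labels. Two bonds have to form, C2-C7 and O1-C3. Neither of them exists on the left of the arrow, and each joins an atom of one molecule to an atom of the other. No bond breaks outright as drawn. C2-N5 starts as a triple bond and drops to a double bond. C7-C3 starts as a double bond and drops to a single bond.

Now look at the two molecules. The nitrile oxide `CC(C)[C:2]#[N+:5][O-:1]` has a chain of three heavy atoms at its reacting end: C2, N5 and O1. C2 carries an isopropyl group and its triple bond to N5. N5 bears a formal positive charge. O1, bonded to N5 alone, bears a formal negative charge, and the molecule as a whole is neutral. The alkene `[CH2:3]=[C:7](Cl)C=O` has its double bond between C3 and C7. C3 is a methylene end, with two hydrogens. C7 carries a chlorine atom and a formyl group, and so both substituents of the alkene stand on one carbon. The new bonds link C2 to that substituted carbon and O1 to the methylene end.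

The product `CC(C)[C:2]1=[N:5][O:1][CH2:3][C@:7]1(Cl)C=O` has a new five-membered ring of O1, N5, C2, C7 and C3, and its drawing shows no formal charges. C2 bears the isopropyl group and a double bond to N5, C3 is a methylene group between O1 and C7, and C7 holds the chlorine atom and the formyl group at a drawn stereocentre. At the saddle point of the calculation, the reacting atoms form a ring of five atoms, and the carbonyl of the formyl group is s-trans to the reacting C7-C3 double bond.

Both barriers count from the separated molecules, at B3LYP-D3(BJ)/def2-SVP in the gas phase, with geometries and harmonic frequencies of that level; in this class two molecules meet at the saddle point. The energy that vibrations keep at absolute zero, the zero-point energy, differs between starting point and saddle point: that difference is added. In electronic energy 4.4 kcal/mol, with zero-point energy 5.4 kcal/mol: this reaction's correction comes to +1.0 kcal/mol. Four in five of 1,460 counted reactions of the class show a correction from +0.2 kcal/mol to +1.2 kcal/mol, median +0.8 kcal/mol. Adding 0.8 kcal/mol to the electronic barrier of each of these reactions gave the one with zero-point energy to within 0.6 kcal/mol in at least four cases in five: the margin to keep. Here: 5.2 kcal/mol by the sum, 5.4 kcal/mol by the calculation: 0.2 kcal/mol apart, inside the margin.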